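In `C[CH2:5][N:9](N)[C:2](N)=O>>C/[CH:5]=[N:9]/N.N[CH:2]=O`, C2-H5 forms, C5-H5 breaks and N9-C2 breaks. The steps of its class are taken from two public data sets and computed anew: those in which the same pattern of bonds between the same elements forms, breaks and changes in order.

The starting molecule is a urea with no ring and no formal charge. Its carbonyl carbon, C2, bears the oxygen and an amino group, and its third bond runs to N9. N9 carries three groups: C2, a second amino group, and an ethyl group joined through C5. C5 is the methylene carbon of that ethyl group. It bears a methyl group and two hydrogens, and H5 is one of those two.

One molecule goes in, and no other reagent appears in the equation. C5-H5 breaks and N9-C2 breaks, so the urea comes apart into two molecules. C2-H5 forms, so H5 leaves C5 and ends on the carbonyl carbon. C5 and C2 are both bonded to N9, which puts the two carbons that exchange H5 one nitrogen apart. C5-N9 rises to a double bond. At the saddle point the reacting atoms C2, N9, C5 and H5 form a ring of four atoms.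

Two molecules come out. The first is `C/[CH:5]=[N:9]/N`, the hydrazone of acetaldehyde: its new double bond joins C5 and N9, C5 now bears the methyl group and one hydrogen, and N9 bears the amino group. The second is `N[CH:2]=O`, formamide: its new bond joins C2 to H5, beside the oxygen and the amino group that C2 had from the start.

The geometries come from B3LYP-D3(BJ)/def2-SVP; the barriers, electronic energies in the gas phase, count from the minimum at the reactant end of the path. From B3LYP/def2-SVP to B3LYP-D3(BJ)/def2-SVP this step's barrier goes from 92.6 kcal/mol to 92.5 kcal/mol: by -0.1 kcal/mol. That move has a median of -0.3 kcal/mol in its class (86 steps computed alike) and runs from -0.7 kcal/mol to +0.2 kcal/mol in eight of ten: this step lies inside that span. Between B3LYP/def2-SVP and B3LYP-D3(BJ)/def2-SVP the class's median move is small, -0.3 kcal/mol: on a next step of this class computed alike it is the allowance that counts: 0.5 kcal/mol around the barrier at B3LYP/def2-SVP with the median added, as in eight of ten or more of these steps. On this step itself 92.6 kcal/mol with the median added gives 92.3 kcal/mol, 0.2 kcal/mol from the 92.5 kcal/mol at B3LYP-D3(BJ)/def2-SVP: within that allowance; with nothing added the two barriers lie 0.1 kcal/mol apart; this step is one of the 86 steps counted.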